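Two small molecules stand on the left of this step, and the groups on them can be read straight off the drawing. In `C[C:2](F)=[C:1]=O` a methyl group and a fluorine sit on C2, and C2 is double-bonded to C1, which carries the carbonyl oxygen. In `[O:4]=[C:5]=CBr` a bromine sits on the carbon next to C5, and C5 is double-bonded to O4.

The step as drawn is `BrC=[C:5]=[O:4].C[C:2](F)=[C:1]=O>>C[C@@:2]1(F)/[C:5](=C\Br)[O:4][C:1]1=O`.

The step drawn here, read from left to right, is a [2+2] cycloaddition of two ketenes to a 4-alkylidene beta-lactone (the diketene type).

Which bonds change? Two bonds form: C2-C5 forms, and C1-O4 forms. C2-C1 drops to a single bond, and C5-O4 drops to a single bond. The drawn product holds a four-membered ring. C2 keeps its methyl group and its fluorine and becomes a ring carbon. C1 keeps its carbonyl oxygen, and O4 becomes the ring oxygen between C1 and C5. C5 stays double-bonded to the carbon that bears the bromine, and that carbon stands outside the ring.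

What should happen at these atoms? The forecaster reasoned that the methyl group and the fluorine would push electron density onto C2, which would make it the nucleophilic end; that reason is probably mistaken, as fluorine on balance draws density from C2, which owes its nucleophilicity to donation from the oxygen on C1. The bromine was expected to leave C5 a good electrophile. C2 should therefore attack C5 first, and O4 should then swing down onto C1 to close the ring. The forecaster expected a path in two stages: carbon-carbon bond formation, then ring closure by the oxygen. The forecaster argued that both partners would lose ketene conjugation at the transition state, and it judged that this transition state would be central. The pairing of the nucleophilic C2 with the electron-poor bromine-bearing partner should keep the barrier down.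

With these expectations set out, the path itself comes next, from the reactant end to the product end. The level is B3LYP-D3(BJ)/def2-SVP in the gas phase and the energies are given in electronic energy, unless something else is named; a barrier is counted from the complex of the two partners. By bond order is meant the Wiberg bond order in the IAO basis, by charge the IAO charge. The two new bonds are the things to follow along the way, each by its length and its bond order.

Where do C2-C5 and C1-O4 stand on the way up to the saddle point? 24% into the stretch of the path in which the bonds change, the electronic energy at B3LYP-D3(BJ)/def2-SVP in the gas phase stands at 15.7 kcal/mol above the complex of the two partners; C2-C5 is 2.10 Å long (bond order 0.29), C1-O4 is 2.47 Å long (0.08).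

Where is the saddle point itself, and how high does it stand? The transition state lies at 30% of the stretch of the path in which the bonds change. The transition state carries a 16.4 kcal/mol barrier in electronic energy above the complex of the two partners at B3LYP-D3(BJ)/def2-SVP in the gas phase. The second figure for the climb is a 17.6 kcal/mol barrier in electronic energy above the complex of the two partners at ωB97M-V/def2-TZVP//B3LYP-D3(BJ)/def2-SVP in the gas phase. On the height of the climb, the blind forecast of 22.0 kcal/mol for the barrier in electronic energy above the complex of the two partners at B3LYP-D3(BJ)/def2-SVP in the gas phase was 5.6 kcal/mol too high. The blind forecast that the transition state would be central does not hold: judged by how far the bond changes have come, the transition state is early.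

Do the two new bonds change together, or one after the other? At the transition state, C2-C5 is further along than C1-O4. C2-C5 is half changed at 35% of the stretch of the path in which the bonds change, and C1-O4 is half changed at 64% of that stretch. As to the sequence, the blind forecast that C2-C5 would change before C1-O4 along the path holds: along the path C2-C5 changes before C1-O4. The forecast that the path would run in two stages does not hold: along the path the bonds change in one stage.

What do the same two bonds look like once the saddle point lies behind the atoms? The place to look is a point on the descent, with the same two distances and the same two bond orders in view. 75% into the stretch of the path in which the bonds change, the electronic energy at B3LYP-D3(BJ)/def2-SVP in the gas phase stands at 10.8 kcal/mol below the complex of the two partners; C2-C5 is 1.55 Å long (bond order 0.88), C1-O4 is 1.70 Å long (0.65). The point at 75% of that stretch is not the path's end: its energy stands 27.7 kcal/mol above the minimum at the product end of the path. The whole step has a reaction energy of -38.5 kcal/mol in electronic energy between the minima at the two ends of the path at B3LYP-D3(BJ)/def2-SVP in the gas phase.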